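On seeing the two structures, the forecaster thought of a ring closure in which the four-carbon chain of the chlorinated molecule would wrap onto one vinyl group of the ketone. To fix names for my own later use: partner A is `[CH2:6]=[CH:8]/[CH:4]=[CH:3]/Cl`, which bears C3, C4, C6 and C8, and partner B is `C=CC(=O)[CH:5]=[CH2:2]`, which bears C2 and C5. The whole step with its labels is `Cl/[CH:3]=[CH:4]/[CH:8]=[CH2:6].C=CC(=O)[CH:5]=[CH2:2]>>C=CC(=O)[C@@H:5]1[CH2:6][CH:8]=[CH:4][C@H:3](Cl)[CH2:2]1`.

What the drawings alone say. C6-C5 forms and C3-C2 forms, and these two new bonds close a six-membered carbocycle in the product `C=CC(=O)[C@@H:5]1[CH2:6][CH:8]=[CH:4][C@H:3](Cl)[CH2:2]1`. C8-C4 rises to a double bond. C6-C8 drops to a single bond, C4-C3 drops to a single bond, and C5-C2 drops to a single bond. The chlorine stays on C3, and the remaining acyl group with its untouched vinyl stays on C5. The reacting atoms form a ring of six atoms at the saddle point, and the arrangement is endo, with the ketone's carbonyl group s-cis to the reacting C5-C2 double bond.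

Now the forecaster's chain of thought, shortened. The forecaster reasoned that the ketone would pull electron density out of the reacting alkene and would leave the terminal carbon C2 as its best acceptor site. It thought the chlorine on C3 would count for little either way, and it expected the unsubstituted end C6 to be the best donor site of the chain. The forecaster judged that the pairing asked for, C6 with C5 and C3 with C2, would miss the best donor-to-acceptor alignment. From that it expected a barrier somewhat above that of the other orientation. It also expected the unevenness of the two forming bonds to be moderate. The forecaster argued that C3-C2 should be the shorter of the two at the saddle point, since C2 would carry the larger acceptor coefficient. For the overall look, the forecaster pictured a central transition state, one that would sit midway between reactants and product in bonding progress.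

On to the computed geometry, bond by bond. The optimised saddle point has a C6-C5 distance of 2.44 Å at the transition state. The forecast of 2.34 Å for C6-C5 was 0.10 Å too short, which counts as a hit. For reference, the finished bond shows a C6-C5 distance of 1.56 Å at the product end of the path. The other closing contact comes out as a C3-C2 distance of 2.10 Å at the transition state. On this second distance, the forecast of 2.17 Å for C3-C2 was 0.07 Å too long, which counts as a hit. Its end value is a C3-C2 distance of 1.54 Å at the product end of the path. The saddle point carries a single imaginary frequency of 449i cm-1, and C3-C2 makes up 64% of the stretching of the two forming bonds in the imaginary mode.

Next question for my notes: how far has the bonding come at that point? A convention is needed here: charges are IAO charges and bond orders are Wiberg bond orders in the IAO basis, at B3LYP-D3(BJ)/def2-SVP. In these terms, C6-C5 stands at 26% of its change in bond order at the transition state, and C3-C2 stands at 43% of its change in bond order. For the pair, on average the two forming bonds stand at 35% of their change in bond order. The bonds that only change order are worth writing down too: the calculation has C8-C4 with a bond order of 1.37 and C6-C8 with a bond order of 1.55. As for where the saddle point sits along the way, the blind forecast that the transition state would be central does not hold: the transition state is early.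

A short look at the electron flow between the two molecules. On the orbital side, the gap from the HOMO of partner A to the LUMO of partner B at B3LYP-D3(BJ)/def2-SVP, 4.2 eV, is smaller than the gap from the HOMO of partner B to the LUMO of partner A at B3LYP-D3(BJ)/def2-SVP, 5.8 eV. At the saddle point, partner A has given up 0.09 e of charge at the transition state.

Finally the energies. Convention once and for all: energies are given in electronic energy at M06-2X/def2-TZVP//B3LYP-D3(BJ)/def2-SVP in the gas phase, unless something else is named, and a barrier is counted from the separated molecules. A split of the climb into its parts is available at the geometry level: the 19.2 kcal/mol of electronic energy to distort partner A, the 8.2 kcal/mol of electronic energy to distort partner B and the electronic interaction energy of -18.5 kcal/mol between them add up to the barrier of 8.9 kcal/mol in electronic energy above the separated molecules at B3LYP-D3(BJ)/def2-SVP in the gas phase. The product side lies at a -44.6 kcal/mol reaction energy in electronic energy between the separate, relaxed molecules of the two sides at M06-2X/def2-TZVP//B3LYP-D3(BJ)/def2-SVP in the gas phase. The medium is worth one line: going from the gas phase to the SMD (solvation model based on density) continuum model of acetonitrile at B3LYP-D3(BJ)/def2-SVP, in electronic energy, moves the barrier, counted from the separated molecules, by 0.5 kcal/mol, which counts as about the same. The number to remember for the climb itself is a barrier in electronic energy above the separated molecules at M06-2X/def2-TZVP//B3LYP-D3(BJ)/def2-SVP in the gas phase that comes to 14.4 kcal/mol. The blind forecast of 18.5 kcal/mol for the barrier in electronic energy above the separated molecules at M06-2X/def2-TZVP//B3LYP-D3(BJ)/def2-SVP in the gas phase was 4.1 kcal/mol too high.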